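`Fc1cccc([C@@H:5]2[CH2:8][C@@H:2]3[CH:4]=[CH:3][C@H:1]2[CH:11]=[CH:7]3)c1>>Fc1cccc([CH:5]=[CH2:8])c1.[cH:2]1[cH:4][cH:3][cH:1][cH:11][cH:7]1`

`O=C(C(F)(F)F)[C@@H:5]1[CH2:8][C@@H:2]2[CH:4]=[CH:3][C@H:1]1[CH:11]=[CH:7]2>>O=C(C(F)(F)F)[CH:5]=[CH2:8].[cH:2]1[cH:4][cH:3][cH:1][cH:11][cH:7]1`

Each of the two reactions drawn here, read from left to right, is a retro-Diels-Alder loss of an alkene from a bicyclooctadiene to an arene.

The 3-fluorophenyl member and the trifluoroacetyl member are built on one carbon skeleton, and the atom labels run alike through the two. C1 and C2 are the bridgeheads, and three bridges join them: C3 and C4 carry a double bond, C11 and C7 carry a second, and the third bridge is the saturated pair C5 and C8. C8 is a methylene carbon bonded to C2, and C5 is a methine carbon bonded to C1. In both reactions, as drawn, two bonds break, C2-C8 and C1-C5, and no bond forms between atoms that were apart. C5-C8 rises to a double bond. C1, C3, C4, C2, C7 and C11 make up the ring of benzene, the one product that the two reactions share.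

The one group that differs stands on C5, an atom that loses its bond to C1. In the 3-fluorophenyl member, C5 bears a benzene ring with a fluorine atom meta to the point of attachment. In the trifluoroacetyl member, C5 bears a carbonyl carbon, which in turn carries a trifluoromethyl group. C8, the neighbour of C5, bears hydrogens alone in both members. The other product is the alkene C5-C8 with that group still on C5: a styrene with its fluorine meta to the vinyl group from the 3-fluorophenyl member, and a vinyl ketone from the trifluoroacetyl member.

The zero of both barriers is the reactant at its lowest located minimum; which barrier is the lower is said only for gaps over 1.0 kcal/mol; no structure is optimised anew for either level: the geometries are those of B3LYP-D3(BJ)/def2-SVP; the numbers compared are electronic energies in the gas phase.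

The 3-fluorophenyl member comes to a barrier of 28.1 kcal/mol at M06-2X/def2-TZVP, the trifluoroacetyl member to one of 23.4 kcal/mol, a gap of 4.7 kcal/mol with the trifluoroacetyl member as the lower.

At ωB97M-V/def2-TZVP the barrier is 31.8 kcal/mol for the 3-fluorophenyl member and 26.8 kcal/mol for the trifluoroacetyl member, a gap of 5.0 kcal/mol with the trifluoroacetyl member as the lower.

The 3-fluorophenyl member's barrier moves by +3.7 kcal/mol from M06-2X/def2-TZVP to ωB97M-V/def2-TZVP, the trifluoroacetyl member's by +3.4 kcal/mol; the gap, the trifluoroacetyl member's barrier less the 3-fluorophenyl member's, goes from -4.7 kcal/mol to -5.0 kcal/mol: a move of 0.3 kcal/mol.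

Over 86 counted pairs, made of 83 reactions of this class, the sizes of the moves have these medians: 3.2 kcal/mol for a barrier, 0.1 kcal/mol for a gap; for eight of ten gaps the move is 0.3 kcal/mol or less; 38 of the pairs have a gap that is called at M06-2X/def2-TZVP: at ωB97M-V/def2-TZVP the order is kept in 35 of these, turned round in none and too close to call in 3; the count holds this pair too.

If a further pair of this class is in question, the gap at ωB97M-V/def2-TZVP is estimated as the gap at M06-2X/def2-TZVP, plus or minus 0.3 kcal/mol in eight cases of ten; the barriers themselves move at least twice as far: 3.2 kcal/mol in the median against 0.1 kcal/mol; these numbers are on the change of level alone, not on how true either level is.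

This pair's own move of the gap, 0.3 kcal/mol, lies within the 0.3 kcal/mol of eight in ten; the pair's order holds: the trifluoroacetyl member has the lower barrier at M06-2X/def2-TZVP and at ωB97M-V/def2-TZVP.

How often such an estimate holds was counted on some computed cases of the class; for further cases it may hold less often.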